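`C/[N+:5]([CH2-:6])=[CH:2]/[C:8](C)=O.CO[CH:7]=[CH2:1]`

One partner carries its reacting atoms in a chain of three: C6, N5 and C2. C6 is a methylene carbon with a formal negative charge. N5 bears a methyl group and a formal positive charge, and a double bond joins it to C2. C2 holds one hydrogen and an acetyl group, attached through the carbonyl carbon C8. The other partner is an alkene: C7 bears one hydrogen and a methoxy group, and its neighbour C1 is a methylene end with two hydrogens. Read from the labels, the whole change is `C/[N+:5]([CH2-:6])=[CH:2]/[C:8](C)=O.CO[CH:7]=[CH2:1]>>CO[C@H:7]1[CH2:6][N:5](C)[C@H:2]([C:8](C)=O)[CH2:1]1`. As drawn, from left to right, this step is a 1,3-dipolar cycloaddition of an azomethine ylide to an alkene.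

Two bonds form: C2-C1 and C6-C7. The double bond C1-C7 drops to a single bond. The drawn product `CO[C@@H:7]1[CH2:1][C@@H:2]([C:8](C)=O)[N:5](C)[CH2:6]1` holds a five-membered ring with one nitrogen. Its nitrogen N5 keeps the methyl group and no longer carries a formal charge, and the double bond at N5 is gone. The acetyl group stays on C2 and the methoxy group stays on C7, with C1 as the ring member between these two carbons. C2 and C7 are stereocentres in the drawing. How high the barrier is and where the transition state stands are matters for the calculation.

Energies are given in electronic energy at B3LYP-D3(BJ)/def2-SVP in the gas phase and a barrier is counted from the complex of the two partners, unless something else is named. The bond orders are of Wiberg's kind, in the IAO basis. The atoms to watch are C2 and C1 on one side of the ring that is forming, C6 and C7 on the other. At 26% of the stretch of the path in which the bonds change, the electronic energy at B3LYP-D3(BJ)/def2-SVP in the gas phase is 9.3 kcal/mol above the complex of the two partners, with C2-C1 at 2.56 Å (bond order 0.16), C6-C7 at 2.37 Å (0.22).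

Where does the transition state lie? The transition state comes at 38% of the stretch of the path in which the bonds change. How high does it stand? The path has a barrier of 10.9 kcal/mol at B3LYP-D3(BJ)/def2-SVP in the gas phase, in electronic energy, above the complex of the two partners. Beside it stands a barrier of 13.2 kcal/mol at ωB97M-V/def2-TZVP//B3LYP-D3(BJ)/def2-SVP in the gas phase, in electronic energy, above the complex of the two partners. Is this transition state early or late? At the transition state the two forming bonds stand, on average, at 32% of their change in bond order; under 40% counts as early and over 60% as late, so it is early; the per cent of the stretch measures something else, the place on the way. Along the path the bonds change in one stage. The transition state is endo, with the methoxy group as the reference group on the alkene, and the acetyl carbonyl group is s-cis to the reacting N5-C2 double bond.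

The pair to read again is C2-C1 and C6-C7, the two new bonds. At 99% of the stretch of the path in which the bonds change, the electronic energy at B3LYP-D3(BJ)/def2-SVP in the gas phase is 28.9 kcal/mol below the complex of the two partners, with C2-C1 at 1.77 Å (bond order 0.87), C6-C7 at 1.57 Å (0.95). The path goes on beyond the point at 99% of that stretch: the energy there is still 8.5 kcal/mol above the minimum at the product end of the path. The calculation finds a -37.4 kcal/mol reaction energy at B3LYP-D3(BJ)/def2-SVP in the gas phase, in electronic energy, between the minima at the two ends of the path. This step's reaction energy is better taken from ωB97M-V/def2-TZVP, which on the same geometries gives -45.6 kcal/mol.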